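What has to happen in `N[C:4](C[O:5][CH2:9]O)=[O:3]>>N[C@@:4]1([O:3][CH2:9]O)C[O:5]1`, and how far does its barrier depend on the kind of calculation?

Two bonds have to be made, C4-O5 and C9-O3, and one has to be broken, C9-O5, while C4-O3 drops to a single bond. The class of this step gathers steps that start from one molecule, drawn from two public data sets and recomputed alike, in each of which, as here, two carbon-oxygen bonds form, a carbon-oxygen bond breaks and a carbon-oxygen double bond becomes a single bond. Membership goes by the changing bonds and by which of them share an atom, not by what else the molecule bears; the largest member has 10 non-hydrogen atoms.

Read along the reactant's chain. C4 is the carbon of an amide group: it carries an amino group and the double-bonded O3, and its third bond goes to a methylene carbon. That methylene carbon is joined to O5, an ether oxygen, whose other neighbour is C9. C9 is a second methylene carbon, and it bears a hydroxyl group besides O5. At the saddle point the reacting atoms C4, O3, C9 and O5 form a ring of four atoms. In the product, C4-O5 closes a three-membered ring of C4, O5 and the methylene carbon. C4 now bears the amino group, O3 and its two ring bonds, all of them single bonds, and it is a stereocentre as drawn. O3 now links C4 to C9, and C9 bears O3 and the hydroxyl group.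

On geometries from B3LYP-D3(BJ)/def2-SVP throughout: electronic energies in the gas phase, with barriers from the minimum at the reactant end of the path. At M06-2X/def2-TZVP this step's barrier is 73.9 kcal/mol, at ωB97M-V/def2-TZVP 70.8 kcal/mol: a move by -3.1 kcal/mol. Among the 72 steps of its class computed alike the median move is -3.0 kcal/mol; between -3.9 kcal/mol and -2.4 kcal/mol lie eight of ten: this step lies inside that span. What carries over to a next step computed alike is the barrier at M06-2X/def2-TZVP plus the class's median, with an allowance of 0.9 kcal/mol, as an estimate of the barrier at ωB97M-V/def2-TZVP: in the class itself that held for eight of ten or more of the steps. Taken as it is, this step's barrier at M06-2X/def2-TZVP misses the one at ωB97M-V/def2-TZVP by 3.1 kcal/mol; the sum with the median, 70.9 kcal/mol, is 0.1 kcal/mol off, within the allowance. The 72 steps counted include this step.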